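Notes to self, reading the drawing first: in `[CH3:6][OH:5].C1CC([N:8]=[CH2:4])C1>>[CH2:6]=[O:5].C1CC([NH:8][CH3:4])C1`, C6 of methanol, `[CH3:6][OH:5]`, carries the hydroxyl oxygen O5 and two hydrogens besides H6, and O5 carries H5. In the imine, `[CH2:4]=[N:8]C1CCC1`, C4 is a bare methylene end double-bonded to N8, and N8 carries a cyclobutyl group. The step drawn here, read from left to right, is an uncatalysed transfer of two hydrogens from an alcohol to an imine. The cyclobutyl group is a ring of four carbons. The product side holds formaldehyde, `[CH2:6]=[O:5]`, and the amine `[CH3:4][NH:8]C1CCC1`. H6 leaves C6 and passes to C4: H6-C6 breaks and H6-C4 forms. H5 leaves O5 and passes to N8: O5-H5 breaks and H5-N8 forms. C6-O5 rises to a double bond, and C6 keeps its two other hydrogens. C4-N8 drops to a single bond. C4 ends as a methyl group on N8, and N8 bears the former H5. Reaction energies are differences between the separate, relaxed molecules of the two sides; only the level of the energy changes: the geometries are those of B3LYP-D3(BJ)/def2-SVP; the comparison is of electronic energies in the gas phase. The reaction energy of this step is -4.6 kcal/mol at B3LYP-D3(BJ)/def2-SVP, -2.9 kcal/mol at ωB97M-V/def2-TZVP, a shift of +1.7 kcal/mol. Over 168 counted steps of this class, the same change of level shifts the reaction energy by +1.7 kcal/mol in the median, by +0.2 kcal/mol to +2.8 kcal/mol in eight of ten; among those counted, this step lies inside that span. On a further step of the class, add 1.7 kcal/mol to the value at B3LYP-D3(BJ)/def2-SVP, and the result estimates its reaction energy at ωB97M-V/def2-TZVP, allowing 1.5 kcal/mol (how far the span above reaches from its median); that margin is on the change of level alone. On this step -4.6 kcal/mol plus 1.7 kcal/mol gives -2.9 kcal/mol, which is the value computed at ωB97M-V/def2-TZVP to the tenth.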